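The bonds to be made and broken are named here by atom label on the reaction as drawn: `FC(F)[C:3]#[N+:6][S-:9].CO[C:8]1=[CH:4]CCCC1=O>>CO[C@@:8]12C(=O)CCC[C@@H:4]1[S:9][N:6]=[C:3]2C(F)F`. The step drawn here, read from left to right, is a 1,3-dipolar cycloaddition of a nitrile sulfide to an alkene.

Two bonds form, C3-C8 and S9-C4, and no bond breaks outright. Two others give up order: C3-N6, a triple bond as drawn, is a double bond in the product, and C8-C4 drops to a single bond.

The nitrile sulfide `FC(F)[C:3]#[N+:6][S-:9]` is a chain with C3, N6 and S9 in a row. C3 carries a difluoromethyl group, a single carbon with two fluorines and a hydrogen on it. N6 holds a formal positive charge and S9 a formal negative one, and S9 is bonded to N6 alone.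

The alkene `CO[C:8]1=[CH:4]CCCC1=O` is a six-membered ring ketone with its carbon-carbon double bond, C8-C4, right beside the carbonyl group. C8 carries a methoxy group and is bonded directly to the carbonyl carbon. C4 carries one hydrogen and a ring methylene. As drawn, the carbon end of the chain, C3, joins the methoxy-bearing C8, and the sulfur end, S9, joins C4.

New in the product is a five-membered ring of C8, C3, N6, S9 and C4, fused to the six-membered ring along C8-C4. C8 is now a quaternary carbon bearing the methoxy group, the carbonyl carbon, C3 and C4. C4 now bears S9 beside its hydrogen. The formal charges on N6 and S9 are gone, and both ring-fusion carbons are drawn as stereocentres.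

Electronic energies in the gas phase, barriers from the separated molecules; both levels on geometries from B3LYP-D3(BJ)/def2-SVP. This step's barrier reads 10.1 kcal/mol at M06-2X/def2-TZVP and 8.1 kcal/mol at ωB97M-V/def2-TZVP, a move by -2.0 kcal/mol. Over 453 steps of the class, computed alike, that change has a median of -1.4 kcal/mol; its middle eight tenths run from -2.0 kcal/mol to -0.9 kcal/mol: this step lies at the lower edge of that span. For a next step of this class computed alike: add the class's median to the barrier at M06-2X/def2-TZVP and allow for 0.6 kcal/mol: so near the sum came to the barrier at ωB97M-V/def2-TZVP in eight of ten or more of these steps. For this step the sum is 8.7 kcal/mol and the barrier at ωB97M-V/def2-TZVP 8.1 kcal/mol: 0.6 kcal/mol apart, within the allowance.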